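Let us start with what the drawing gives us. The furan `CO[c:1]1[cH:9][cH:6][cH:4]o1` carries a methoxy group on C1, and its ring oxygen joins C1 to C4. The aldehyde `[O:3]=[CH:8]CF` has a fluorine on the carbon next to C8, while `[O:3]=[CH:8]Cc1ccncc1` bears a 4-pyridyl ring on that same carbon. Both members share the furan and the carbonyl group, and the one change stands one carbon away from C8, a reacting atom.

For the fluoro member the step as drawn is `CO[c:1]1o[cH:4][cH:6][cH:9]1.FC[CH:8]=[O:3]>>CO[C@:1]12O[C@H:4]([CH:6]=[CH:9]1)[O:3][C@@H:8]2CF`. We see two new bonds there: C1-C8 forms and C4-O3 forms. On the board, C8-O3 drops to a single bond and C9-C6 rises to a double bond. The old ring oxygen stays between C1 and C4, and C8 with O3 makes a new bridge between those same two carbons.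

What would someone holding only these drawings say about the barriers? The forecaster reasoned that the strong inductive pull of fluorine would reach C8 through one saturated carbon and would make that carbonyl carbon more electrophilic. The forecaster expected a weaker pull from the pyridine ring through the same methylene. It reasoned that the ring might also gain some dispersion contact with the furan, and that this would partly offset the weaker pull. The forecaster concluded that the pull of fluorine would outweigh that contact, and that the fluoro member should have the lower barrier. It guessed the size of the gap between the two barriers as well.

The level is ωB97M-V/def2-TZVP//B3LYP-D3(BJ)/def2-SVP in the gas phase, the energies are given in electronic energy and a barrier is counted from the separated molecules, unless something else is named. The blind forecast that the fluoro member would have the lower barrier holds: the barrier in electronic energy above the separated molecules at ωB97M-V/def2-TZVP//B3LYP-D3(BJ)/def2-SVP in the gas phase for the 4-pyridyl member, 23.2 kcal/mol, is higher than that for the fluoro member, 22.0 kcal/mol. On the size of the gap, the blind forecast of 2.0 kcal/mol for the gap by which the fluoro member would lie below the other, both barriers taken in electronic energy above the separated molecules at ωB97M-V/def2-TZVP//B3LYP-D3(BJ)/def2-SVP in the gas phase, came out 0.8 kcal/mol too large, which counts as a hit. Going from the fluoro member to the 4-pyridyl member, the barrier in electronic energy above the separated molecules at ωB97M-V/def2-TZVP//B3LYP-D3(BJ)/def2-SVP in the gas phase of the 4-pyridyl member lies 1.2 kcal/mol above that of the fluoro member.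

Now we go to the transition state of each member and take the bonds one at a time. We begin with C1-C8, the bond at the carbon next to the change, and then look at C4-O3. We also want the charges on C1, C4, C8 and O3. By bond order is meant the Wiberg bond order in the IAO basis, by charge the IAO charge, at B3LYP-D3(BJ)/def2-SVP. For these two new bonds and these four atoms, the two members are about the same in the C1-C8 distance, the C4-O3 distance, the charge on C1, the charge on C4, the charge on C8 and the charge on O3, all at the transition state. Along the path, the transition state is central in both members.

We move on to the product end of the step. There, the reaction energy in electronic energy between the separate, relaxed molecules of the two sides at ωB97M-V/def2-TZVP//B3LYP-D3(BJ)/def2-SVP in the gas phase for the fluoro member, -2.8 kcal/mol, and that for the 4-pyridyl member, -2.7 kcal/mol, are about the same.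

One board remains: the energies at the level that gave us the geometries. Here, the barrier in electronic energy above the separated molecules at B3LYP-D3(BJ)/def2-SVP in the gas phase for the 4-pyridyl member, 20.4 kcal/mol, is higher than that for the fluoro member, 18.7 kcal/mol.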